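In the reaction `C[C:4](C)=[CH2:5].O=C[CH2:6][CH3:1]>>O=C[CH:6]=[CH2:1].C[CH:4](C)[CH3:5]`, two methyl groups sit on C4 of isobutene and a formyl group sits on C6 of propanal. The steps of its class are taken from two public data sets and computed anew: those in which the same pattern of bonds between the same elements forms, breaks and changes in order. Isobutene is an alkene: C4 and C5 are joined by a double bond, C4 holds no hydrogen, and C5 is a terminal methylene carbon with two hydrogens. Propanal is a saturated aldehyde with a chain of three carbons: the formyl carbon, then C6, then C1. C6 is a methylene carbon that holds H6 and one further hydrogen; C1 is the terminal methyl carbon, and H1 is one of its three hydrogens. The aldehyde gives up two hydrogens from neighbouring carbons, and the alkene takes up both across its double bond. H6 passes from C6 to C4: the H6-C6 bond breaks and the C4-H6 bond forms. H1 passes from C1 to C5: the H1-C1 bond breaks and the C5-H1 bond forms. At the saddle point the reacting atoms form a ring of six atoms: C4, H6, C6, C1, H1 and C5. C4-C5 drops to a single bond and C6-C1 rises to a double bond. The products are propenal, in which C6 now bears the formyl group and one hydrogen and C1 is a methylene end, and isobutane, in which C4 bears the former H6 beside its two methyl groups and C5 is a methyl group. Electronic energies in the gas phase, barriers from the separated molecules; both levels on geometries from B3LYP-D3(BJ)/def2-SVP. This step's barrier reads 45.8 kcal/mol at B3LYP/def2-SVP and 39.0 kcal/mol at B3LYP-D3(BJ)/def2-SVP, a move by -6.8 kcal/mol. The class's own record, 71 steps computed alike: a median move of -5.7 kcal/mol, eight of ten from -6.9 kcal/mol to -4.7 kcal/mol: this step lies inside that span. A next step of this class computed alike: its barrier at B3LYP/def2-SVP plus the class's median, give or take 1.2 kcal/mol, is what to expect at B3LYP-D3(BJ)/def2-SVP: it held in eight of ten or more of these steps. On this step itself 45.8 kcal/mol with the median added gives 40.1 kcal/mol, 1.1 kcal/mol from the 39.0 kcal/mol at B3LYP-D3(BJ)/def2-SVP: within that allowance; with nothing added the two barriers lie 6.8 kcal/mol apart; this step is itself among the 71 steps counted.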